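`[Pd:5]<-1(<-[CH2:6]=[CH:3]1C(=O)OC)(<-[P:2](C)(C)C)([c:1]1cc(ccc1)/N=C1/C(=O)c2[nH]c(nc2C(=C1Cl)O)C)[Br:4]`

The organic partner is methyl acrylate, held side-on on Pd5 through C3 and C6, with the methyl ester on C3 and C6 as the terminal methylene. Here is the step: `[Pd:5]<-1(<-[CH2:6]=[CH:3]1C(=O)OC)(<-[P:2](C)(C)C)([c:1]1cc(ccc1)/N=C1/C(=O)c2[nH]c(nc2C(=C1Cl)O)C)[Br:4]>>[Pd:5]<-12([Br:4])(<-[cH]3ccc(/N=C4\C(=C(c5nc([nH]c5C4=O)C)O)Cl)c[c:1]31[CH2:6][C@@H:3]2C(OC)=O)<-[P:2](C)(C)C`. The neural network potential OrbMol v2 gave both geometries and energies. At the start Pd5 holds trimethylphosphine and bromide, alongside the alkene and an aryl ring bonded through C1. P2 is the phosphorus of that phosphine and Br4 is the bromide. The aryl ring is a benzene ring with an imine nitrogen meta to C1. That nitrogen leads on to a ring carrying a ketone, a chlorine and a hydroxyl group, and this ring is fused to an imidazole ring with a methyl group on it. As drawn, C1-C6 forms, Pd5-C6 breaks, C3-C6 drops from a double to a single bond, Pd5-C3 becomes a σ bond and Pd5-C1 loosens. What happens here is the shift of an aryl carbon from palladium to a bound alkene. In the end drawing, C6 sits between C1 and C3, and C3 holds both the ester and Pd5.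

The drawing leaves me with some questions. Which groups stand across the metal from each other, and were other arrangements computed? Does the alkene need a turn before the step can begin? Where does the aryl ring go once the new bond exists? At the start C1 stands across Pd5 from Br4, at the end C3 from P2; forms with the ligands rearranged were not computed. The alkene starts near the plane of the other ligands, so no turn from an upright form is in the barrier. The ring that moved stays on Pd5 at the end, side-on through C1 and its neighbour.

On to the geometry, starting with the carbon framework. C1-C6 reads 1.98 Å at the transition state, against 2.71 Å in the first minimum and 1.52 Å in the second minimum. C3-C6 is 1.35 Å in the first minimum, 1.42 Å at the saddle and 1.52 Å in the second minimum. Next, the contacts between the metal and carbon. Pd5-C1 goes from 2.01 Å in the first minimum to 2.10 Å in the transition structure. Pd5-C6 reads 2.31 Å at the transition state, against 2.37 Å in the first minimum and 2.71 Å in the second minimum. Pd5-C3 is 2.12 Å at the saddle and 2.07 Å in the second minimum. Then the other ligands on the metal. Pd5-P2 stands at 2.31 Å at the saddle, against 2.26 Å in the first minimum and 2.39 Å in the second minimum. Pd5-Br4 passes from 2.54 Å in the first minimum to 2.47 Å at the transition state and to 2.44 Å in the second minimum.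

OrbMol v2 was fitted to ωB97M-V/def2-TZVPD, and a small network taught at that level on like steps corrected the electronic energies. Now for the energies of the step. Gas-phase electronic energy is meant, counted from the starting form, save where noted. The step takes a climb of 11.3 kcal/mol in electronic energy to the saddle point and carries a free energy barrier of 12.2 kcal/mol at 298 K and one atmosphere (low modes treated after Grimme). The barrier belongs to one initial conformer. The second minimum sits 9.3 kcal/mol below the first in electronic energy. That leaves 20.6 kcal/mol in electronic energy for the reverse step. Thermal terms come from the potential without the correction. In free energy at 298 K, the end minus the start is -7.9 kcal/mol.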